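A: The forecaster could see the drawn structures and the bonds that change. It could see no number of the calculation. The step as drawn: `n1(cc(nn1)-c1[c:6]([cH:2][cH:8]c(C(NCC)=O)c1)OCc1cccnc1)C.[CH3:1]>>c1(cnccc1)CO[C:6]1[C@H:2]([CH:8]=C(C(=O)NCC)C=C1c1nnn(c1)C)[CH3:1]`.

B: Read the labels for me.

A: C1 is the carbon of the methyl radical. C2 is a ring carbon bearing one hydrogen, bonded to C6 and C8. C6 carries an oxygen, linked through a methylene group to a pyridine ring. The other ring neighbour of C6 carries the triazole ring, and the ring neighbour of C8 carries the ethylamide group. In the product C2 bears the methyl group, C2-C1 is the new bond, and C2-C6 and C8-C2 are drawn as single bonds. The step is an attack of a small carbon radical at a carbon of a six-membered aromatic ring.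

B: What did the forecaster make of the structures?

A: The forecaster reasoned that the new bond would cost the ring its aromatic character. It expected only a moderately exothermic step and a somewhat early transition state. The forecaster pictured C1 at a distance from the ring. It pictured C2 only beginning to pyramidalize.

B: Is the alkoxy group on C6 a concern, right beside the attacked carbon?

A: The forecaster judged that the group could rotate away at small cost. It expected mild stabilisation of the spin from that oxygen. It expected weak polar effects from the methyl radical. It reasoned that the electronic barrier should lie close to that for methyl adding to a plain benzene ring.

B: And bringing two species into one?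

A: The forecaster reasoned that joining them should carry a large entropy penalty. It expected soft new modes at the saddle point to offset part of that penalty.

B: Which calculation answers this?

A: The zero is the isolated molecules, in gas-phase free energy (low modes after Grimme, 298 K, 1 atm). A neural network potential named OrbMol v2 gave the energies and coordinates.

B: How high is the climb?

A: The addition of the methyl radical has a barrier that comes to 19.6 kcal/mol. The blind forecast of 16.5 kcal/mol for the barrier ended up 3.1 kcal/mol too low. The path was traced from one initial conformer.

B: And the two sides of the step?

A: Between them stands a reaction energy of -2.8 kcal/mol between the isolated, relaxed molecules of the two sides.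

B: What of the ring bonds at C2?

A: The reactant shows C2-C6 of length 1.39 Å in the path's first minimum and C8-C2 measuring 1.39 Å at the start of the path. The saddle point shows C2-C6 measuring 1.41 Å at the saddle and C8-C2 measuring 1.41 Å at the transition state. The product shows C2-C6 at 1.50 Å at the product end, C8-C2 measuring 1.49 Å at the path's product end and C2-C1 measuring 1.55 Å at the path's product end.

B: Now the new bond at the saddle point.

A: The optimised structure has C2-C1 measuring 2.17 Å at the saddle point. The guess of 2.29 Å for C2-C1 came out 0.12 Å too long. The potential approximates ωB97M-V in def2-TZVPD. To agree with DFT on similar steps, the energy of the separated reactants was raised by four tenths of a kcal/mol.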